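How high is the barrier when this copper hydride meets its alkene? Time to turn to the drawing, a copper hydride holding an alkene side-on: `[CuH:4]<-1(<-[C]2N(c3c(cc(cc3C)C)C)C=CN2c2c(C)cc(C)cc2C)<-[CH:2](=[CH2:3]1)C/N=C1\S/C(=C\c2ccc(cc2)OC)C(=O)N1C>>[Cu:4]([CH2:3][CH2:2]C/N=C1\S/C(C(N1C)=O)=C\c1ccc(cc1)OC)<-[C]1N(C=CN1c1c(cc(cc1C)C)C)c1c(cc(cc1C)C)C`

The change drawn is an insertion of an alkene into a copper-hydrogen bond that leaves copper on the end carbon. Start with the metal, then. In the starting complex Cu4 carries a dimesityl imidazolylidene carbene. Besides the carbene carbon, Cu4 is bonded to H4 and holds C2-C3 side-on, with C3 as the terminal methylene and C2 as the inner alkene carbon. The arm on C2 is a methylene group leading to an imine nitrogen, and it ends in a five-membered ring of sulfur, nitrogen and carbon with a carbonyl group and a methoxybenzylidene group. That arm and the carbene sit unchanged through the step. On the product side, Cu4 keeps the carbene and is bonded to C3, and C2 carries the former H4. As the drawing has it, C2-H4 forms, and Cu4-H4 and Cu4-C2 break. Both energies and geometries were computed with OrbMol v2 (a neural network potential); the potential was trained to reproduce ωB97M-V/def2-TZVPD, and geometries and energies carry a correction from a small network, which learned at that level from related steps but from none that leave copper on the end carbon.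

The drawing still leaves some questions for me. Which end of the alkene takes H4? The drawing set the direction of addition, the calculation did not choose it, and the direction with Cu4 on C2 is not part of this account. Was any other group on the molecule tried? No other reactive group of the molecule was tried. Which spin state applies? All three points were computed as singlets.

Now the geometry, beginning with the contacts on the metal. Cu4-H4 is 1.57 Å in the reactant form and 1.62 Å at the saddle point. Cu4-C2 moves from 2.04 Å in the reactant form to 2.02 Å at the transition state. Next, the carbon side of the moving hydrogen. C2-H4 is 1.60 Å in the transition state. In the reactant form C2-C3 is 1.38 Å, at the saddle point 1.45 Å. No bond lengths are quoted for the end, as too few were checked.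

On to the energies, which answer my opening question. Gas-phase electronic energy is meant, counted from the starting form. This step has an activation barrier of 12.9 kcal/mol. The barrier belongs to one initial conformer. Counted from the start, the final form is 18.3 kcal/mol lower. The profile also gives 31.2 kcal/mol for the reverse step. One last note for my margin: zero-point energy is left out of the electronic energies, while a hydrogen moves in this step.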